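Start with the drawing: `C/[C:9](=[CH:8]/[C:3](c1ccccc1F)=[O:1])[O:2][SiH3:4]>>C[C:9](/[CH:8]=[C:3](/c1ccccc1F)[O:1][SiH3:4])=[O:2]`. Si4 carries three hydrogens and sits on O2. O2 hangs on C9, which also bears a methyl group. C9 is double-bonded to C8, which carries one hydrogen. C8 is joined to C3, and C3 bears the carbonyl oxygen O1 and a fluorophenyl ring with its fluorine ortho.

As drawn, from left to right, this step is a 1,5-shift of a silyl group between the two oxygens of a silyl enol ether of a 1,3-dicarbonyl compound.

O1-Si4 forms and O2-Si4 breaks. Along the backbone, C3-C8 rises to a double bond and C9-O2 rises to a double bond. O1-C3 drops to a single bond and C8-C9 drops to a single bond.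

The forecaster pictured silicon briefly five-coordinate and bridging both oxygens. It reasoned that silicon would accept five contacts readily. It expected little resistance from a silyl group with no large substituents. The forecaster argued that the bond lost and the bond made were of the same type. It reasoned that charge on the departing oxygen would spread over the whole conjugated backbone. The forecaster concluded that the barrier should stay short of an unassisted cleavage.

For the balance between the two ends, the forecaster reasoned that both isomers would keep full conjugation across the backbone. The forecaster judged that an aryl ring conjugated with a ketone carbonyl would be worth a little more than one conjugated with an enol ether double bond. It concluded that the product should lie slightly above the reactant.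

What follows is electronic energy at ωB97M-V/def2-TZVP on geometries from B3LYP-D3(BJ)/def2-SVP in the gas phase wherever nothing else is named, with each barrier counted from the reactant at its lowest located minimum. The calculation gives a 3.5 kcal/mol barrier in electronic energy above the reactant at its lowest located minimum at ωB97M-V/def2-TZVP//B3LYP-D3(BJ)/def2-SVP in the gas phase. As to the height of the climb, the blind forecast of 20.0 kcal/mol for the barrier in electronic energy above the reactant at its lowest located minimum at ωB97M-V/def2-TZVP//B3LYP-D3(BJ)/def2-SVP in the gas phase came out 16.5 kcal/mol too high.

Next comes the choice of method. Keeping the structures of the saddle point and of the minima on both sides as B3LYP-D3(BJ)/def2-SVP gave them, the barrier in electronic energy above the reactant at its lowest located minimum in the gas phase is 3.9 kcal/mol at B3LYP-D3(BJ)/def2-SVP, 2.7 kcal/mol at PBE0-D3(BJ)/def2-TZVP, 4.8 kcal/mol at ωB97X-D/6-311+G(d,p) and 3.5 kcal/mol at ωB97M-V/def2-TZVP. Taken against the method that supplied the structures, in electronic energy in the gas phase, the change from B3LYP-D3(BJ)/def2-SVP to PBE0-D3(BJ)/def2-TZVP//B3LYP-D3(BJ)/def2-SVP lowers the barrier, counted from the reactant at its lowest located minimum, by 1.2 kcal/mol. Likewise, in electronic energy in the gas phase, the change from B3LYP-D3(BJ)/def2-SVP to ωB97X-D/6-311+G(d,p)//B3LYP-D3(BJ)/def2-SVP moves the barrier, counted from the reactant at its lowest located minimum, by 0.9 kcal/mol, which counts as about the same.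

Where the step leads is the last thing to read. The step has a reaction energy in electronic energy between the minima at the two ends of the path at ωB97M-V/def2-TZVP//B3LYP-D3(BJ)/def2-SVP in the gas phase that comes to 0.3 kcal/mol. The starting method gives a reaction energy in electronic energy between the minima at the two ends of the path at B3LYP-D3(BJ)/def2-SVP in the gas phase that comes to 0.5 kcal/mol. The separated molecules show a reaction energy in electronic energy between the separate, relaxed molecules of the two sides at ωB97M-V/def2-TZVP//B3LYP-D3(BJ)/def2-SVP in the gas phase that comes to 0.5 kcal/mol. The blind forecast of 1.5 kcal/mol for the reaction energy in electronic energy between the separate, relaxed molecules of the two sides at ωB97M-V/def2-TZVP//B3LYP-D3(BJ)/def2-SVP in the gas phase came out 1.0 kcal/mol too high, which counts as a hit.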